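`C/[N:8]=[N+:9](\C)[N-:2]C.C[CH:3]=[CH2:5]`

Each of the three chain nitrogens carries one methyl group, and on the alkene C3 carries a methyl group while C5 is a methylene end, as the reaction shows: `C/[N:8]=[N+:9](\C)[N-:2]C.C[CH:3]=[CH2:5]>>C[N:8]1[N:9](C)[N:2](C)[C@H:3](C)[CH2:5]1`. As drawn, from left to right, this step is a 1,3-dipolar cycloaddition of an azimine to an alkene. In the azimine, N8 is double-bonded to N9, which bears the formal positive charge, and N9 is joined to N2, which bears the formal negative charge. The alkene has its double bond between C3 and C5. Two bonds form, N8-C5 and N2-C3. N8-N9 drops to a single bond and C5-C3 drops to a single bond. The product is a ring of five atoms with no formal charge. In it C3 is a stereocentre, drawn with one defined configuration. The structures are the gas-phase ones throughout, and a solvent model is laid on them in single-point calculations; each barrier stands above the separated molecules; the barriers told here are electronic energies, all at B3LYP-D3(BJ)/def2-SVP. In a conductor-like polarizable continuum model of acetonitrile this step's barrier is 19.2 kcal/mol; in the SMD (solvation model based on density) continuum model of acetonitrile it is 18.4 kcal/mol; that makes a shift of -0.8 kcal/mol. In the class as counted, 224 steps, the median of the shifts is -0.7 kcal/mol, and -1.2 kcal/mol to -0.3 kcal/mol is the span of eight in ten; this step, itself counted, lies within that span. Where a further step of this class comes in, take 0.7 kcal/mol off its barrier in the conductor-like model of acetonitrile to estimate the one in the SMD model of acetonitrile, plus or minus 0.5 kcal/mol, the farthest that the span runs from its median; the margin takes up the spread of the shift: how near a continuum model comes to a real solvent is another matter; with 0.5 kcal/mol of margin on 0.7 kcal/mol, eight cases of ten share the sign of the shift, while its size runs from -1.2 kcal/mol to -0.3 kcal/mol. This step's barrier by the rule is 19.2 kcal/mol less 0.7 kcal/mol, which is 18.5 kcal/mol; in the SMD model of acetonitrile the calculation finds 18.4 kcal/mol, so that 0.1 kcal/mol lies between the two, inside the margin; with nothing taken off the gap would be 0.8 kcal/mol.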